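`O=[CH:4][N+:9]#[C:2][NH:5][O-:6]`

I start with the bonds. C4-O6 forms. C4-N9 breaks. That is the whole skeleton change: the formyl carbon C4 leaves N9 and ends up on O6.

I look at the reactant, `O=[CH:4][N+:9]#[C:2][NH:5][O-:6]`. C4 carries its own carbonyl oxygen and a hydrogen. It is bonded to N9, which has a formal positive charge and a triple bond to C2. C2 is bonded to N5, N5 holds a hydrogen and is bonded to O6, and O6 has the formal negative charge. I walk the chain: C4, N9, C2, N5, O6. The two charged atoms are N9 and O6. The formyl group sits at one end of the chain, the oxide at the other end.

Now the product, `O=[CH:4][O:6][NH:5][C:2]#[N:9]`. O6 is bonded to C4, and both formal charges are gone. N9 is a terminal nitrile nitrogen, still drawn triply bonded to C2. N5 still links C2 and O6. The formyl group has become a formate ester on O6.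

What is open? How high is the saddle point for this formyl shift? And how does that height read at each level I can put on the same structures?

I fix my convention before any energy: unless something else is named, an energy here is an electronic energy at B3LYP-D3(BJ)/def2-SVP in the gas phase, and a barrier is counted from the minimum at the reactant end of the path.

The saddle point and the minima on both sides were optimised at B3LYP-D3(BJ)/def2-SVP. Every other level is a single point on those structures. For the shift of the formyl group, on the geometries optimised at B3LYP-D3(BJ)/def2-SVP, the saddle point's and those of the minima on both sides, the barrier in electronic energy above the minimum at the reactant end of the path in the gas phase comes to 30.8 kcal/mol at B3LYP-D3(BJ)/def2-SVP, 31.9 kcal/mol at B3LYP/def2-SVP and 27.4 kcal/mol at ωB97M-V/def2-TZVP.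

Next I turn to the reaction energies. The geometry's own level yields a reaction energy in electronic energy between the minima at the two ends of the path at B3LYP-D3(BJ)/def2-SVP in the gas phase that comes to -40.7 kcal/mol. With the dispersion term left out I get a reaction energy in electronic energy between the minima at the two ends of the path at B3LYP/def2-SVP//B3LYP-D3(BJ)/def2-SVP in the gas phase that comes to -40.4 kcal/mol. The third level has a reaction energy in electronic energy between the minima at the two ends of the path at ωB97M-V/def2-TZVP//B3LYP-D3(BJ)/def2-SVP in the gas phase that comes to -47.4 kcal/mol.

Then the shifts in the barrier, in that order of levels. For the dispersion term, at B3LYP-D3(BJ)/def2-SVP, in electronic energy, the D3(BJ) dispersion term lowers the barrier, counted from the minimum at the reactant end of the path, by 1.2 kcal/mol. For the third level, set against B3LYP-D3(BJ)/def2-SVP, ωB97M-V/def2-TZVP//B3LYP-D3(BJ)/def2-SVP lowers the barrier, counted from the minimum at the reactant end of the path, by 3.3 kcal/mol, both in electronic energy in the gas phase.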